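When you say "the barrier" of this ring opening, which number do you actually mean?

Let us begin with the bonds, and the drawing shows them: `O=[N+]([O-])c1ccc([C@H:6]2[CH:3]=[CH:5][S:9]2)cc1>>O=[N+]([O-])c1ccc(/[CH:6]=[CH:3]/[CH:5]=[S:9])cc1`. S9-C6 breaks. S9-C5 rises to a double bond, C3-C6 rises to a double bond, and C5-C3 drops to a single bond. The reactant carries a four-membered ring made of one sulfur atom and three carbon atoms. The benzene ring with its nitro group is bonded to C6, and the drawing leaves that group unchanged. The step drawn here, read from left to right, is a four-electron ring opening of a 2H-thiete.

Your question is a fair one, because a single saddle point can be quoted with several numbers, all of them correct. So let us put it in three parts. How high does the saddle point stand above the reactant? What happens to that number when we change the kind of energy, the level or the medium? And where does the step end?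

We need a convention for the first part: unless the sentence names something else, read every energy as electronic energy at ωB97M-V/def2-TZVP on geometries from B3LYP-D3(BJ)/def2-SVP in the gas phase and every barrier as measured from the reactant at its lowest located minimum. On that convention, the ring opening has a barrier of 24.0 kcal/mol above the reactant at its lowest located minimum, in electronic energy at ωB97M-V/def2-TZVP//B3LYP-D3(BJ)/def2-SVP in the gas phase.

Now walk along the kinds of energy, one at a time. The first stop is a barrier of 23.1 kcal/mol above the reactant at its lowest located minimum, in electronic energy with zero-point energy at ωB97M-V/def2-TZVP//B3LYP-D3(BJ)/def2-SVP in the gas phase. Then comes a barrier of 22.9 kcal/mol above the reactant at its lowest located minimum, in enthalpy at ωB97M-V/def2-TZVP//B3LYP-D3(BJ)/def2-SVP in the gas phase. The next stop is a barrier of 23.3 kcal/mol above the reactant at its lowest located minimum, in free energy (harmonic, 1 atm) at ωB97M-V/def2-TZVP//B3LYP-D3(BJ)/def2-SVP in the gas phase.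

Low modes need a word of their own. The treatment after Grimme gives each vibration an entropy between that of a harmonic oscillator and that of a free rotor, the softer the vibration the closer to the rotor, while zero-point energy and enthalpy stay harmonic. With that treatment the calculation arrives at a barrier of 23.2 kcal/mol above the reactant at its lowest located minimum, in free energy (low modes after Grimme, 1 atm) at ωB97M-V/def2-TZVP//B3LYP-D3(BJ)/def2-SVP in the gas phase. The other standard state remains, and there the ring opening has a barrier of 23.3 kcal/mol above the reactant at its lowest located minimum, in free energy (harmonic, 1 M) at ωB97M-V/def2-TZVP//B3LYP-D3(BJ)/def2-SVP in the gas phase. Its partner with the Grimme treatment is a barrier of 23.2 kcal/mol above the reactant at its lowest located minimum, in free energy (low modes after Grimme, 1 M) at ωB97M-V/def2-TZVP//B3LYP-D3(BJ)/def2-SVP in the gas phase.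

Next, hold the structures still and change only the method. Keeping the structures of the saddle point and of the minima on both sides as B3LYP-D3(BJ)/def2-SVP gave them, the barrier in electronic energy above the reactant at its lowest located minimum in the gas phase is 16.3 kcal/mol at B3LYP-D3(BJ)/def2-SVP, 20.5 kcal/mol at PBE0-D3(BJ)/def2-SVP, 22.6 kcal/mol at ωB97X-D/6-311+G(d,p) and 24.0 kcal/mol at ωB97M-V/def2-TZVP. Set against the level that produced the geometries, the first comparison is this: in electronic energy in the gas phase, the change from B3LYP-D3(BJ)/def2-SVP to PBE0-D3(BJ)/def2-SVP//B3LYP-D3(BJ)/def2-SVP raises the barrier, counted from the reactant at its lowest located minimum, by 4.2 kcal/mol. The second runs the same way: in electronic energy in the gas phase, the change from B3LYP-D3(BJ)/def2-SVP to ωB97X-D/6-311+G(d,p)//B3LYP-D3(BJ)/def2-SVP raises the barrier, counted from the reactant at its lowest located minimum, by 6.3 kcal/mol.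

The medium comes last, and we take it one model at a time. At B3LYP-D3(BJ)/def2-SVP, in electronic energy, a conductor-like polarizable continuum model of toluene in place of the gas phase moves the barrier, counted from the reactant at its lowest located minimum, by 0.5 kcal/mol: the two values count as about the same. At B3LYP-D3(BJ)/def2-SVP, in electronic energy, the SMD (solvation model based on density) continuum model of toluene in place of the gas phase moves the barrier, counted from the reactant at its lowest located minimum, by 0.8 kcal/mol: the two values count as about the same. At B3LYP-D3(BJ)/def2-SVP, in electronic energy, the SMD (solvation model based on density) continuum model of acetonitrile in place of the gas phase lowers the barrier, counted from the reactant at its lowest located minimum, by 1.4 kcal/mol.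

That leaves the third part of your question. The path ends in the open chain `O=[N+]([O-])c1ccc(/C=C/C=S)cc1`. The step shows a reaction energy that comes to -11.8 kcal/mol between the minima at the two ends of the path, in electronic energy at B3LYP-D3(BJ)/def2-SVP in the gas phase. It also shows a reaction energy that comes to -3.8 kcal/mol between the minima at the two ends of the path, in electronic energy at ωB97M-V/def2-TZVP//B3LYP-D3(BJ)/def2-SVP in the gas phase.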